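`CC[N+:2](=[CH2:5])[O-:7].FC(F)[C:1]#[CH:9]>>CC[N:2]1[CH2:5][CH:9]=[C:1](C(F)F)[O:7]1`

`CC[N+:2](=[CH2:5])[O-:7].Clc1ccc([C:1]#[CH:9])cc1>>CC[N:2]1[CH2:5][CH:9]=[C:1](c2ccc(Cl)cc2)[O:7]1`

The two reactions shown share their class: either one, taken from left to right as drawn, is a 1,3-dipolar cycloaddition of a nitrone to an alkyne.

Both the difluoromethyl member and the 4-chlorophenyl member have the same nitrone on the left-hand side: its N2 bears an ethyl group and the positive charge, has a double bond to the methylene carbon C5 and a single bond to O7, and O7 bears the negative charge. Beside the nitrone stands a terminal alkyne, with a triple bond between C1 and C9 and a hydrogen on C9. The right-hand side of each reaction is one molecule with a five-membered ring, running N2, C5, C9, C1, O7 and back to N2. The new bonds of that ring are C5-C9 and O7-C1. No connection between atoms is gone. C5-N2 drops to a single bond, C9-C1 is triple on the left and double on the right, and the formal charges on N2 and O7 are gone. The one group that is changed is on C1, an atom whose bonds change, and it is bonded directly to C1 on both sides. In the difluoromethyl member, the attached carbon bears two fluorine atoms and one hydrogen. In the 4-chlorophenyl member, a phenyl ring is attached, with chlorine para to C1, further off from the atoms whose bonds change.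

For both members the reaction energy is taken between the separate, relaxed molecules of the two sides, right-hand side less left-hand side; only the medium changes; the reaction energies stay electronic and at B3LYP-D3(BJ)/def2-SVP; reactants and products keep their gas-phase structures, and the solvent model is applied to these in a single-point calculation; which member has the lower, that is the more negative, reaction energy is said only for differences above 1.0 kcal/mol. In the gas phase, -53.9 kcal/mol is computed as the reaction energy of the difluoromethyl member, -50.7 kcal/mol as that of the 4-chlorophenyl member, so that the difluoromethyl member lies 3.2 kcal/mol lower. The difluoromethyl member's reaction energy in a conductor-like polarizable continuum model of toluene amounts to -51.1 kcal/mol, the 4-chlorophenyl member's to -48.2 kcal/mol; the difluoromethyl member's reaction energy is the lower of the two, by 2.9 kcal/mol. Run the 4-chlorophenyl member's reaction forwards and the difluoromethyl member's backwards, on paper: the energy of that exchange is the 4-chlorophenyl member's reaction energy less the difluoromethyl member's. The difluoromethyl member's reaction energy shifts by +2.8 kcal/mol between the gas phase and the conductor-like model of toluene; the 4-chlorophenyl member's shifts by +2.5 kcal/mol; the difference between the two changes by 0.3 kcal/mol, from +3.2 kcal/mol to +2.9 kcal/mol. From 307 reactions of this class 301 pairs were formed and counted: the median sizes are 2.9 kcal/mol for the shift of a reaction energy and 0.2 kcal/mol for the change of a difference; in eight pairs out of ten the change stays at 0.5 kcal/mol or less; of 193 pairs with a lower member in the gas phase, that member is still the lower in the conductor-like model of toluene in 183, the other one in none, and the call is too close in 10; that count includes this pair. Looking ahead to the next pair of this class, the difference in the conductor-like model of toluene can be put equal to the one in the gas phase, a rule that is off by 0.5 kcal/mol or less eight times out of ten; of the 193 ranked pairs the ranking survives in 183; one reaction energy alone shifts by 2.9 kcal/mol in the median, at least double the 0.2 kcal/mol of a difference; agreement between the two settings is counted; the accuracy of the continuum model is a separate matter. The rule, applied to this pair, misses by 0.3 kcal/mol, within the 0.5 kcal/mol allowed; the ranking is the same both times: the difluoromethyl member lies lower in the gas phase and in the conductor-like model of toluene.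

How often such an estimate holds was counted on some computed cases of the class; for further cases it may hold less often.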